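What did the forecaster have in front of it? It saw the structures, the bonds that change, the level and the medium. It saw no number of the calculation. I start from the same place, with the reaction as drawn: `C=[C:9](C)[CH:2]=O.CC[NH:5]C>>CC[N:5](C)[CH:2]=O.C=[CH:9]C`. I read the labels one by one. C2 is the carbonyl carbon of the aldehyde, and it sits on C9. C9 also carries a methyl group and a methylene end. N5 is the amine nitrogen, with an ethyl group, a methyl group and H5. On the right, C2 sits on N5 and the former H5 sits on C9. So the formyl group moves from C9 to N5, and H5 moves from N5 to C9. Two bonds form, H5-C9 and N5-C2. Two bonds break, N5-H5 and C9-C2. I commit to that reading. Partner A is `CC[NH:5]C`, which bears H5 and N5, and partner B is `C=[C:9](C)[CH:2]=O`, which bears C2 and C9.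

Now the forecast, step by step. The forecaster pictured N5, H5, C9 and C2 as a closed ring of four atoms. It reasoned that overlap around such a ring would be poor. It argued that this ring would dominate the barrier. The forecaster expected the nitrogen lone pair and the carbonyl to help the approach to C2, but it thought neither would ease the four-centre core. For the geometry, the forecaster reasoned that C9-C2 would have to stretch well before nitrogen could accept the formyl fragment. It expected H5 to sit roughly midway between N5 and C9. The forecaster concluded that the transition state would be central.

I turn to the calculation and take the path itself. The path runs in one stage. Its saddle point carries a single imaginary frequency of 1598i cm-1. I ask which atoms move in that mode. Of the stretching of the four forming and breaking bonds in the imaginary mode, H5-C9 makes up 61%. Of the stretching of the four forming and breaking bonds in the imaginary mode, N5-H5 makes up 39%.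

Next comes the height of the climb. The level is ωB97M-V/def2-TZVP//B3LYP-D3(BJ)/def2-SVP in the gas phase and the energies are given in electronic energy, unless something else is named; a barrier is counted from the complex of the two partners. On the geometries optimised at B3LYP-D3(BJ)/def2-SVP, the saddle point's and those of the minima on both sides, the barrier in electronic energy above the complex of the two partners in the gas phase comes to 62.8 kcal/mol at B3LYP-D3(BJ)/def2-SVP, 65.3 kcal/mol at M06-2X/def2-TZVP and 66.0 kcal/mol at ωB97M-V/def2-TZVP. The blind forecast of 50.0 kcal/mol for the barrier in electronic energy above the complex of the two partners at ωB97M-V/def2-TZVP//B3LYP-D3(BJ)/def2-SVP in the gas phase came out 16.0 kcal/mol too low. The step comes with a -12.5 kcal/mol reaction energy in electronic energy between the minima at the two ends of the path at ωB97M-V/def2-TZVP//B3LYP-D3(BJ)/def2-SVP in the gas phase.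

Now I go through the geometry. I begin with the carbon-carbon bond that breaks. The path opens with a C9-C2 distance of 1.50 Å at the reactant end of the path. The saddle point has a C9-C2 distance of 2.12 Å at the transition state. The forecast of 2.08 Å for C9-C2 came out 0.04 Å too short, which counts as a hit. The bond to H5 on carbon comes next, and I take an H5-C9 distance of 1.10 Å at the product end of the path as its yardstick. The saddle point then has an H5-C9 distance of 1.49 Å at the transition state. The forecast of 1.42 Å for H5-C9 came out 0.07 Å too short, which counts as a hit. The amine side remains. The path opens there with an N5-H5 distance of 1.02 Å at the reactant end of the path. The saddle point has an N5-H5 distance of 1.22 Å at the transition state, beside an N5-C2 distance of 1.60 Å.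

Which way does charge move between the partners? I start from the orbitals. The gap from the HOMO of partner A to the LUMO of partner B at B3LYP-D3(BJ)/def2-SVP, 4.1 eV, is smaller than the gap from the HOMO of partner B to the LUMO of partner A at B3LYP-D3(BJ)/def2-SVP, 8.6 eV. Bond orders are Wiberg bond orders in the IAO basis and charges are IAO charges, at B3LYP-D3(BJ)/def2-SVP. Partner A has given up 0.36 e of charge at the transition state, and partner B has taken up 0.36 e of charge at the transition state.

The look of the saddle point is my final question. The forming pair has H5-C9 with a bond order of 0.31 at the transition state and N5-C2 with a bond order of 0.76. The breaking pair has N5-H5 with a bond order of 0.50 and C9-C2 with a bond order of 0.36. I put these four on one scale. H5-C9 has made 33% of its change in bond order, and C9-C2 has made 65% of its change in bond order. The four changes carry a synchronicity of 0.85 at the transition state. On average the four forming and breaking bonds stand at 51% of their change in bond order at the transition state. The blind forecast that the transition state would be central holds: the transition state is central.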